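`C[C:7](O)=[O:6].C[CH:5](N)O`

The reacting atoms C5, H5, O6 and C7 form a ring of four atoms at the saddle point of this step: `C[C:7](O)=[O:6].C[CH:5](N)O>>C[C:7](O)([OH:6])[C:5](C)(N)O`. A carbon-carbon bond forms, a hydrogen-oxygen bond forms, a carbon-hydrogen bond breaks and a carbon-oxygen double bond becomes a single bond: this pattern the step shares with the other members of its class, steps that start from two molecules, all from a public data set, all recomputed at one level. For the class it counts which bonds change and which of them share an atom, nothing else in the molecules; no member has more than 10 non-hydrogen atoms.

Acetic acid, `C[C:7](=[O:6])O`, brings C7, its carboxyl carbon, which carries a methyl group and a hydroxyl group and is joined to O6 by a double bond. O6 is the carbonyl oxygen, bonded to C7 alone. The partner, `C[CH:5](N)O`, is an ethanol with an amino group on the carbon that bears the hydroxyl group: C5 carries a methyl group, an amino group, a hydroxyl group and the hydrogen H5. C5 has four different substituents as drawn, and H5 is its one hydrogen. Both molecules are drawn neutral. C5-H5 breaks and H5-O6 forms, and H5 is the atom that these two bonds share. C5-C7 forms, and C7-O6 drops to a single bond. The product, `C[C:5](N)(O)[C:7](C)(O)[OH:6]`, has a new carbon-carbon bond between C5 and C7 and a new hydroxyl group made of O6 and the former H5. C7 now bears a methyl group, two hydroxyl groups and C5, while C5 bears a methyl group, an amino group, a hydroxyl group and C7.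

The two barriers told here count from the separated molecules; in this class two molecules meet at the saddle point; all at B3LYP-D3(BJ)/def2-SVP, geometries and harmonic frequencies too, as ideal gases at 298.15 K and 1 atm each. A free energy of activation holds more than the electronic barrier: the changes in zero-point energy and thermal enthalpy, and the entropy change times minus the temperature. In electronic energy the barrier is 75.4 kcal/mol, in free energy 85.4 kcal/mol: this step's correction comes to +10.0 kcal/mol. By itself the entropy term is +13.0 kcal/mol: two molecules that moved freely are one unit at the saddle point, and that motion is now vibration. Four in five of 86 counted steps of the class show a correction from +7.4 kcal/mol to +10.7 kcal/mol, median +9.3 kcal/mol; this step's correction lies inside that range. The rule to carry over: electronic barrier plus 9.3 kcal/mol gives the barrier in free energy, within 1.9 kcal/mol for at least four in five counted steps. The rule's answer for this step is 84.7 kcal/mol, the calculated barrier 85.4 kcal/mol; they part by 0.7 kcal/mol: inside the margin.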